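Which of the two ring carbons next to the ether carbon takes the allyl group, and through which shape of transition state?

Starting material for everything below: `FC(F)(F)[c:4]1c[cH:11][cH:9][cH:6][c:8]1[O:2][CH2:5][CH:7]=[CH2:13]`. An allyl group hangs on O2, O2 sits on ring carbon C8, and C8 has two ring neighbours. C6 carries a hydrogen. C4 carries the trifluoromethyl group. The allyl chain runs O2, C5, C7, C13, with the terminal alkene carbon being C13.

The fork, read off the drawings. In every path O2-C5 breaks and C13 finds a ring carbon. In paths 1 and 2 the new bond is C6-C13, giving `[CH2:5]=[CH:7][CH2:13][C@@H:6]1[CH:9]=[CH:11]C=[C:4](C(F)(F)F)[C:8]1=[O:2]`. In paths 3 and 4 the new bond is C4-C13, giving `[CH2:5]=[CH:7][CH2:13][C@@:4]1(C(F)(F)F)[CH:12]=[CH:11][CH:9]=[CH:6][C:8]1=[O:2]`, where the allyl group and the trifluoromethyl group share one carbon. In both products C8-O2 rises to a double bond, C5-C7 rises to a double bond and C7-C13 drops to a single bond; the benzene ring ends as a cyclohexadienone. Within each pair the bonds are the same and only the name of the shape differs: path 1 and path 3 are chair, path 2 and path 4 are boat. For paths 1, 2 and 3 six of the labelled atoms form the ring at the transition state.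

Open questions for myself. How long are the two changing bonds at each saddle point? Which of the two has come further? How high is each barrier? Which geometric quantity goes along with the barrier?

Geometry, path by path. The chair at C6 shows 2.22 Å for C6-C13 and 2.16 Å for O2-C5 at the transition state of path 1. The chair at C4 shows 2.23 Å for C4-C13 and 2.15 Å for O2-C5 at the transition state of path 3. The boat at C6 shows 2.27 Å for C6-C13 and 2.26 Å for O2-C5 at the transition state of path 2. The boat at C4 shows 2.31 Å for C4-C13 and 2.25 Å for O2-C5 at the transition state of path 4.

How far along are the bonds? A definition is needed here: by bond order is meant the Wiberg bond order in the IAO basis, at B3LYP-D3(BJ)/def2-SVP. For path 1, the two forming and breaking bonds have made 55% of their change in bond order on average at the transition state of path 1, and at the transition state of path 1, C6-C13 is less advanced than O2-C5. For path 3, the two forming and breaking bonds have made 54% of their change in bond order on average at the transition state of path 3, and at the transition state of path 3, O2-C5 is further along than C4-C13. For path 2, the two forming and breaking bonds have made 57% of their change in bond order on average at the transition state of path 2, and O2-C5 is further along than C6-C13 at the transition state of path 2. For path 4, the two forming and breaking bonds have made 55% of their change in bond order on average at the transition state of path 4, and at the transition state of path 4, O2-C5 is further along than C4-C13. On where the saddle points lie along the way, the transition state is central in all four paths. One more descriptor per path, to keep for later: the two chairs have a synchronicity of 0.71 at the transition state of path 1 and a synchronicity of 0.70 at the transition state of path 3. The two boats have a synchronicity of 0.65 at the transition state of path 2 and a synchronicity of 0.63 at the transition state of path 4.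

Now energies. Convention for these notes: the level is ωB97M-V/def2-TZVP//B3LYP-D3(BJ)/def2-SVP in the gas phase and the energies are given in electronic energy, unless something else is named; a barrier is counted from the reactant at its lowest located minimum. All four barriers share one zero, the same aryl allyl ether. The computed list, in rising order of the barrier in electronic energy above the reactant at its lowest located minimum at ωB97M-V/def2-TZVP//B3LYP-D3(BJ)/def2-SVP in the gas phase: path 1, 39.2 kcal/mol; path 3, 41.8 kcal/mol; path 2, 43.6 kcal/mol; path 4, 45.8 kcal/mol. The spread is a range of 6.6 kcal/mol between the lowest and the highest value of the barrier in electronic energy above the reactant at its lowest located minimum at ωB97M-V/def2-TZVP//B3LYP-D3(BJ)/def2-SVP in the gas phase in the series.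

Verdict between the two sites: path 1 is favoured over path 3, of the paths computed. For the gap between the two chairs, the barrier in electronic energy above the reactant at its lowest located minimum at ωB97M-V/def2-TZVP//B3LYP-D3(BJ)/def2-SVP in the gas phase of path 1 lies 2.6 kcal/mol below that of path 3. Same site, other shape: the barrier in electronic energy above the reactant at its lowest located minimum at ωB97M-V/def2-TZVP//B3LYP-D3(BJ)/def2-SVP in the gas phase of path 2 lies 4.4 kcal/mol above that of path 1. Other site and other shape: the barrier in electronic energy above the reactant at its lowest located minimum at ωB97M-V/def2-TZVP//B3LYP-D3(BJ)/def2-SVP in the gas phase of path 4 lies 6.6 kcal/mol above that of path 1.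

Do the products tell the paths apart? The calculation has them in rising order of the reaction energy in electronic energy between the separate, relaxed molecules of the two sides at ωB97M-V/def2-TZVP//B3LYP-D3(BJ)/def2-SVP in the gas phase: path 1, 10.2 kcal/mol, and path 2, 10.2 kcal/mol, and path 3, 10.3 kcal/mol, and path 4, 10.3 kcal/mol, about the same.

What about the geometry's own level? There path 1 has a barrier on path 1 of 32.9 kcal/mol in electronic energy above the reactant at its lowest located minimum at B3LYP-D3(BJ)/def2-SVP in the gas phase. Path 3 has a barrier on path 3 of 35.7 kcal/mol in electronic energy above the reactant at its lowest located minimum at B3LYP-D3(BJ)/def2-SVP in the gas phase. Path 2 has a barrier on path 2 of 36.6 kcal/mol in electronic energy above the reactant at its lowest located minimum at B3LYP-D3(BJ)/def2-SVP in the gas phase. Path 4 has a barrier on path 4 of 38.4 kcal/mol in electronic energy above the reactant at its lowest located minimum at B3LYP-D3(BJ)/def2-SVP in the gas phase.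

Last, the breaking bond side by side over the four saddle points: in rising order of the length of O2-C5 at the transition state: path 3, 2.15 Å, and path 1, 2.16 Å, about the same; path 4, 2.25 Å, and path 2, 2.26 Å, about the same. Does the O2-C5 distance go along with the barrier?

Among the four paths, in every pair that differs in both, the lower barrier in electronic energy above the reactant at its lowest located minimum at ωB97M-V/def2-TZVP//B3LYP-D3(BJ)/def2-SVP in the gas phase goes with the shorter O2-C5 distance at the transition state; in two further pairs the barrier differs though that distance does not.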